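A ring of five atoms carries the bond changes of this step at the transition state, in the reaction `N#CC/[CH:3]=[S+:2]/[O-:5].CC[C:1]#[C:6]C(=O)OC>>CC[C:1]1=[C:6](C(=O)OC)[C@H:3](CC#N)[S:2][O:5]1`. On the left stand two partners. One offers the chain C3, S2, O5: C3 carries one hydrogen and the cyanomethyl group and is doubly bonded to S2, and S2, with a formal positive charge, is singly bonded to O5, with a formal negative charge. The other partner offers the carbon-carbon triple bond C1-C6, with the ethyl group on C1 and the methyl ester group on C6. The two ends of the chain, C3 and O5, each take one carbon of the triple bond, and the middle atom S2 gains no new partner. As drawn, C3 joins the ester-bearing carbon C6, and O5 joins the ethyl-bearing carbon C1. Two bonds form, C3-C6 and O5-C1. C3-S2 drops to a single bond, and C6-C1 drops to a double bond. S2-O5 is drawn as a single bond on both sides of the arrow. The formal charges on S2 and O5 are absent from the product as drawn. Going round the product from O5, the five-membered ring runs through C1, C6, C3 and S2 and back to O5. It keeps the double bond C1-C6, which carries the ethyl group on C1 and the ester group on C6. C3 now bears four different groups and is drawn with one configuration, and the cyanomethyl group stays on it. No structure was relaxed in a solvent: each number there rests on single points at the gas-phase geometries and is set against the gas phase; energies are electronic, at B3LYP-D3(BJ)/def2-SVP, the barrier counted from the complex of the two partners; 0.5 kcal/mol or less counts as about the same. The calculation gives a barrier of 18.0 kcal/mol in the gas phase. For acetonitrile, the conductor-like model leaves the barrier unchanged to the tenth of a kcal/mol; SMD lowers it by 0.4 kcal/mol: both count as about the same as in the gas phase. For toluene, the conductor-like model lowers the barrier by 0.1 kcal/mol; SMD lowers it by 0.4 kcal/mol: both count as about the same as in the gas phase. Acetonitrile and toluene leave the barrier about where the other does, 0.1 kcal/mol apart, both in the conductor-like model. By charge is meant the IAO charge. The labelled atoms are C3, S2 and O5 of the chain and C1 and C6 of the triple bond, and at them C3-C6 and O5-C1 form, C3-S2 drops to a single bond and C6-C1 drops to a double bond. The labelled atoms bear 0.28 e less charge, whatever its sign, at the transition state than at the reactant end of the path. In every 100 steps computed alike whose labelled atoms bear over 0.10 e less charge, signs aside, at the transition state, acetonitrile in the conductor-like model lowers the barrier in 31, raises it in 34 and leaves it about the same in 35: this step belongs to the 35 with about the same barrier; in SMD acetonitrile leaves this step's barrier about the same.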